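Start with the ring still closed. The reactant is `C=C(C)[C:5]1=[C:3]([NH2:9])[CH:6]1C`, a three-membered carbon ring made of C5, C3 and C6. C5 carries an isopropenyl group, C3 carries the amino nitrogen N9, and C6 carries a methyl group and a hydrogen. As drawn, C5 and C3 share the double bond of the ring, and C6 is the saturated corner, held by single bonds to both of them.

The product is `C=C(C)/[C:5]([C-:3]=[NH2+:9])=[CH:6]/C`, an open chain. Reading one drawing against the other, the ring bond C6-C3 breaks. C6-C5 rises to a double bond. C5-C3 drops to a single bond. C3-N9 rises to a double bond, which leaves a formal positive charge on N9 and a formal negative charge on C3. C3 ends up bonded only to C5 and N9. The reacting atoms are the three atoms of the ring itself.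

That leaves a few things open which the drawings cannot tell. How long is C6-C3 at the start of the stretch in which the bonds change, and what has the molecule paid in energy there? Where along that stretch does the transition state lie? How high is the top? And where do the atoms stand at the far end?

Two conventions come in here. For the energies, energies are given in electronic energy at B3LYP-D3(BJ)/def2-SVP in the gas phase, unless something else is named, and a barrier is counted from the minimum at the reactant end of the path. For the bonding, charges are IAO charges and bond orders are Wiberg bond orders in the IAO basis.

The place to look is the bond between the saturated corner and the carbon bearing nitrogen. The calculation gives that at 3% of the stretch of the path in which the bonds change the electronic energy at B3LYP-D3(BJ)/def2-SVP in the gas phase is 11.3 kcal/mol above the minimum at the reactant end of the path, with C6-C3 at 1.58 Å (bond order 0.90).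

Next comes the question of the top of the path. According to the calculation, the transition state comes at 44% of the stretch of the path in which the bonds change. For the breaking bond itself, C6-C3 reaches half of its change at 44% of that stretch. On the character of the saddle point, judged by how far the bond changes have come, the transition state is central. As for the course as a whole, the path has a single stage.

How high is it? The calculation gives a barrier of 25.2 kcal/mol in electronic energy above the minimum at the reactant end of the path at B3LYP-D3(BJ)/def2-SVP in the gas phase. A second functional on the same geometries gives a barrier of 25.3 kcal/mol in electronic energy above the minimum at the reactant end of the path at ωB97M-V/def2-TZVP//B3LYP-D3(BJ)/def2-SVP in the gas phase.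

Beyond the top, the thing to watch is again the distance between C6 and C3, now two ends of a chain in the making. What remains between them at the close of the stretch? The calculation finds that at 98% of the stretch of the path in which the bonds change the electronic energy at B3LYP-D3(BJ)/def2-SVP in the gas phase is 11.2 kcal/mol above the minimum at the reactant end of the path, with C6-C3 at 2.33 Å (bond order 0.11).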